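Let us put the step on the board first: `CC(C)[C:5]#[N+:1][O-:3].N#C[C:7]#[C:8]C#N>>CC(C)[c:5]1[n:1][o:3][c:8](C#N)[c:7]1C#N`. Two bonds have to be made, C5-C7 and O3-C8, and the drawing shows no bond that has to be broken outright. C5 carries the isopropyl group and is triple-bonded to N1, N1 is joined to O3, and C7 and C8 are the two carbons of a triple bond, each with a cyano group. On the left N1 bears a formal plus charge and O3 a formal minus charge; on the right those charges are gone, and the same atoms stand in a ring of five, running C5, N1, O3, C8, C7.

The step drawn here, read from left to right, is a 1,3-dipolar cycloaddition of a nitrile oxide to an alkyne.

Between the two sides lies a saddle point, and we take it, along with the minima on both sides, from optimisations at B3LYP-D3(BJ)/def2-SVP in gas phase. At that saddle point the reacting atoms form a ring of five atoms. Every other level we bring in today is a single point on those geometries. So we write our questions up. How high is the barrier at the geometry's own level? What do the other levels give for these same structures? How far apart do the numbers stand for this one saddle point?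

Unless the sentence names something else, read every energy as electronic energy at B3LYP-D3(BJ)/def2-SVP in the gas phase and every barrier as measured from the separated molecules. We begin with the geometry's own level, where the step has a 5.3 kcal/mol barrier at B3LYP-D3(BJ)/def2-SVP in the gas phase, in electronic energy, above the separated molecules. Now we take the basis sets one after another, keeping the same functional. The first single point yields a 3.7 kcal/mol barrier at B3LYP-D3(BJ)/6-31G(d)//B3LYP-D3(BJ)/def2-SVP in the gas phase, in electronic energy, above the separated molecules. The second brings a 7.3 kcal/mol barrier at B3LYP-D3(BJ)/def2-TZVP//B3LYP-D3(BJ)/def2-SVP in the gas phase, in electronic energy, above the separated molecules. Then we turn to another functional, and the third single point gives a 10.7 kcal/mol barrier at ωB97X-D/def2-TZVP//B3LYP-D3(BJ)/def2-SVP in the gas phase, in electronic energy, above the separated molecules.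

Now the far end of the path, in the same order of levels. The geometry's own level has a reaction energy of -76.3 kcal/mol at B3LYP-D3(BJ)/def2-SVP in the gas phase, in electronic energy, between the separate, relaxed molecules of the two sides. The first single point yields a reaction energy of -80.0 kcal/mol at B3LYP-D3(BJ)/6-31G(d)//B3LYP-D3(BJ)/def2-SVP in the gas phase, in electronic energy, between the separate, relaxed molecules of the two sides. The second brings a reaction energy of -72.0 kcal/mol at B3LYP-D3(BJ)/def2-TZVP//B3LYP-D3(BJ)/def2-SVP in the gas phase, in electronic energy, between the separate, relaxed molecules of the two sides. The third gives a reaction energy of -80.2 kcal/mol at ωB97X-D/def2-TZVP//B3LYP-D3(BJ)/def2-SVP in the gas phase, in electronic energy, between the separate, relaxed molecules of the two sides.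

Back to the barrier, and we set each single point against the geometry's own level, taking them in the order we used before. From B3LYP-D3(BJ)/def2-SVP to B3LYP-D3(BJ)/6-31G(d)//B3LYP-D3(BJ)/def2-SVP the barrier, counted from the separated molecules, falls by 1.6 kcal/mol; both barriers are in electronic energy in the gas phase. Next, from B3LYP-D3(BJ)/def2-SVP to B3LYP-D3(BJ)/def2-TZVP//B3LYP-D3(BJ)/def2-SVP the barrier, counted from the separated molecules, rises by 2.0 kcal/mol; both barriers are in electronic energy in the gas phase. And for the third, from B3LYP-D3(BJ)/def2-SVP to ωB97X-D/def2-TZVP//B3LYP-D3(BJ)/def2-SVP the barrier, counted from the separated molecules, rises by 5.4 kcal/mol; both barriers are in electronic energy in the gas phase.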